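Two bonds break in `N#Cc1ccc([C:3]2=[C:9](C(F)(F)F)[CH2:4][O:6][C:5](=O)[CH2:8]2)cc1>>N#Cc1ccc([C:3]([C:9](C(F)(F)F)=[CH2:4])=[CH2:8])cc1.O=[C:5]=[O:6]`: C8-C5 and C4-O6. No two atoms that start apart end up joined, and the rest of the work is a reshuffling of bonds already in place. C8-C3 rises to a double bond. C9-C4 rises to a double bond as well. O6-C5 rises to a double bond, and that gives C5 its second double bond to oxygen. C3-C9 drops to a single bond.

Reading the starting material as a chemist who has to make it, the ring as drawn has six atoms: C3, C9, C4, O6, C5 and C8. C3 carries the cyanophenyl ring, C9 carries the trifluoromethyl group, and C5 is the lactone carbonyl carbon. What stays behind is `[CH2:8]=[C:3]([C:9](=[CH2:4])C(F)(F)F)c1ccc(C#N)cc1`, a chain of four carbons with methylene ends at C8 and C4. What leaves is `O=C=O`. As drawn, from left to right, this step is a retro-hetero-Diels-Alder loss of carbon dioxide from a 3,6-dihydro-2-pyranone to a diene.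

How high is the pass on the way to those two products? How much does that figure differ from one level to the next? And where do the two sides stand against each other?

The saddle point and the minima on both sides were optimised at B3LYP-D3(BJ)/def2-SVP, and the other two levels are single points on those geometries. For the energies, what follows is electronic energy at B3LYP-D3(BJ)/def2-SVP in the gas phase wherever nothing else is named, with each barrier counted from the reactant at its lowest located minimum.

Getting over the saddle point, the reactant faces a 38.4 kcal/mol barrier in electronic energy above the reactant at its lowest located minimum at B3LYP-D3(BJ)/def2-SVP in the gas phase. The next level in line gives a 44.2 kcal/mol barrier in electronic energy above the reactant at its lowest located minimum at ωB97M-V/def2-TZVP//B3LYP-D3(BJ)/def2-SVP in the gas phase. The remaining level gives a 46.4 kcal/mol barrier in electronic energy above the reactant at its lowest located minimum at ωB97X-D/def2-SVP//B3LYP-D3(BJ)/def2-SVP in the gas phase.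

Now the balance between the ring on one side and the diene with carbon dioxide on the other. The calculation arrives at a 2.4 kcal/mol reaction energy in electronic energy between the separate, relaxed molecules of the two sides at B3LYP-D3(BJ)/def2-SVP in the gas phase. The next level in line gives a 0.4 kcal/mol reaction energy in electronic energy between the separate, relaxed molecules of the two sides at ωB97M-V/def2-TZVP//B3LYP-D3(BJ)/def2-SVP in the gas phase. The remaining level gives a 5.6 kcal/mol reaction energy in electronic energy between the separate, relaxed molecules of the two sides at ωB97X-D/def2-SVP//B3LYP-D3(BJ)/def2-SVP in the gas phase.

How wide is the gap between the barrier at the geometry's own level and the barrier at each of the others? Taking them in the same order, going from B3LYP-D3(BJ)/def2-SVP to ωB97M-V/def2-TZVP//B3LYP-D3(BJ)/def2-SVP, in electronic energy in the gas phase, raises the barrier, counted from the reactant at its lowest located minimum, by 5.8 kcal/mol. For the remaining level, going from B3LYP-D3(BJ)/def2-SVP to ωB97X-D/def2-SVP//B3LYP-D3(BJ)/def2-SVP, in electronic energy in the gas phase, raises the barrier, counted from the reactant at its lowest located minimum, by 8.0 kcal/mol.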